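At the reactant end of the path stand two partners, each with its bonds as drawn on the left of the reaction: `O=C1CC[N+:3](=[CH2:8])[N-:5]1.C[Si](C)(C)[C:9]#[CH:7]>>C[Si](C)(C)[C:9]1=[CH:7][CH2:8][N:3]2CCC(=O)[N:5]21`. The step drawn here, read from left to right, is a 1,3-dipolar cycloaddition of an azomethine imine to an alkyne.

The left partner holds a five-membered ring of three carbons and two adjacent nitrogens, and one of those carbons bears a carbonyl oxygen. N3 carries a formal positive charge and a double bond out of the ring to the methylene carbon C8. N5, its neighbour in the ring, carries a formal negative charge and is bonded to the carbonyl carbon. The right partner is an alkyne: C7 bears a hydrogen, and C9 bears the trimethylsilyl group.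

The right side of the reaction tells which bonds must change. Two bonds form: C8-C7 and N5-C9. C8-N3 drops to a single bond, and C7-C9, drawn triple on the left, is drawn double on the right. In the drawn product N3 and N5 carry no formal charge. That product holds a second five-membered ring, which shares the nitrogen-nitrogen bond with the original ring.

For what comes now, unless something else is named, an energy here is an electronic energy at B3LYP-D3(BJ)/def2-SVP in the gas phase and a barrier is counted from the complex of the two partners. Likewise, by bond order is meant the Wiberg bond order in the IAO basis, by charge the IAO charge. The pairs to watch are C8 with C7 and N5 with C9. 1% into the stretch of the path in which the bonds change, the electronic energy at B3LYP-D3(BJ)/def2-SVP in the gas phase stands at 4.6 kcal/mol above the complex of the two partners; C8-C7 is 2.62 Å long (bond order 0.07), N5-C9 is 2.79 Å long (0.05).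

Where on the path does the transition state lie? The transition state is reached at 30% of the stretch of the path in which the bonds change.

How high does that point stand? The calculation gives a barrier that comes to 11.3 kcal/mol above the complex of the two partners, in electronic energy at B3LYP-D3(BJ)/def2-SVP in the gas phase. Right beside it stands a barrier that comes to 15.4 kcal/mol above the complex of the two partners, in electronic energy at ωB97M-V/def2-TZVP//B3LYP-D3(BJ)/def2-SVP in the gas phase.

Which of the two new bonds has come further at the transition state? At the transition state, C8-C7 is further along than N5-C9.

How far have C8-C7 and N5-C9 changed there, taken as a pair? The two forming bonds have made 29% of their change in bond order at the transition state, on average: by that measure (under 40% early, over 60% late) it is early; where it lies on the way, in per cent of the stretch, is another measure.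

Do C8-C7 and N5-C9 change together or one after the other? Along the path C8-C7 changes before N5-C9. C8-C7 has made half of its change by 35% of the stretch of the path in which the bonds change, and N5-C9 has made half of its change by 66% of that stretch. Along the path the bonds change in one stage.

Now turn again to C8-C7 and N5-C9. 97% into the stretch of the path in which the bonds change, the electronic energy at B3LYP-D3(BJ)/def2-SVP in the gas phase stands at 29.1 kcal/mol below the complex of the two partners; C8-C7 is 1.52 Å long (bond order 1.00), N5-C9 is 1.56 Å long (0.95). The path goes on beyond the point at 97% of that stretch: the energy there is still 19.8 kcal/mol above the minimum at the product end of the path. The step has a reaction energy that comes to -48.9 kcal/mol between the minima at the two ends of the path, in electronic energy at B3LYP-D3(BJ)/def2-SVP in the gas phase.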